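Start with what is drawn. In `C[Si](C)(C)[CH2:7]/[CH:9]=[CH:4]\[CH:6]=[CH2:5]` the trimethylsilyl group sits on C7, a saturated carbon that also carries H7. C7 is joined to C9, and from there a diene runs through C4 and C6 to the terminal methylene C5. In the product `C[Si](C)(C)/[CH:7]=[CH:9]/[CH:4]=[CH:6]\[CH3:5]` the silicon stands on a double-bond carbon and C5 is a methyl group. H7-C7 breaks and H7-C5 forms. C7-C9 rises to a double bond, and C9-C4 drops to a single bond. C4-C6 rises to a double bond, and C6-C5 drops to a single bond. Counting H7, C7, C9, C4, C6 and C5, six atoms make up the ring through which the hydrogen passes.

How high should the climb be? The forecaster reasoned that the hydrogen must pass through a bridged arrangement between the two carbons, and it reasoned that this should cost a good deal of energy. The forecaster thought that silicon next to C7 would weaken the bond to H7. It also expected silicon to stabilise whatever radical or carbanion character might develop on C7, so the barrier should come out somewhat below that of the parent pentadiene. For the reaction energy, the forecaster argued that a diene with more substituents and with silicon on the alkene should be more stable than a terminal one. It expected the cis methyl group to take a little of that back, so the step should release some energy.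

A convention is needed before any energy: unless something else is named, an energy here is an electronic energy at ωB97M-V/def2-TZVP on geometries from B3LYP-D3(BJ)/def2-SVP in the gas phase, and a barrier is counted from the reactant at its lowest located minimum. For this hydrogen shift the calculation gives a barrier of 40.4 kcal/mol in electronic energy above the reactant at its lowest located minimum at ωB97M-V/def2-TZVP//B3LYP-D3(BJ)/def2-SVP in the gas phase. On the height of the climb, the blind forecast of 34.0 kcal/mol for the barrier in electronic energy above the reactant at its lowest located minimum at ωB97M-V/def2-TZVP//B3LYP-D3(BJ)/def2-SVP in the gas phase came out 6.4 kcal/mol too low. On the balance between the two sides, the blind forecast of -3.0 kcal/mol for the reaction energy in electronic energy between the separate, relaxed molecules of the two sides at ωB97M-V/def2-TZVP//B3LYP-D3(BJ)/def2-SVP in the gas phase came out 2.7 kcal/mol too low.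

That barrier is only one way of quoting the same saddle point. According to the calculation, going from electronic energy to electronic energy with zero-point energy lowers the barrier by 2.9 kcal/mol. With thermal terms included, going from electronic energy to enthalpy lowers the barrier by 3.4 kcal/mol. The free energy of activation is the free-energy difference between saddle point and reactant, the quantity that enters a rate expression. The calculation gives a barrier of 38.0 kcal/mol in free energy (harmonic, 1 atm) above the reactant at its lowest located minimum at ωB97M-V/def2-TZVP//B3LYP-D3(BJ)/def2-SVP in the gas phase. With the other treatment of soft vibrations it gives a barrier of 38.0 kcal/mol in free energy (low modes after Grimme, 1 atm) above the reactant at its lowest located minimum at ωB97M-V/def2-TZVP//B3LYP-D3(BJ)/def2-SVP in the gas phase. At the other standard state the calculation gives a barrier of 38.0 kcal/mol in free energy (harmonic, 1 M) above the reactant at its lowest located minimum at ωB97M-V/def2-TZVP//B3LYP-D3(BJ)/def2-SVP in the gas phase.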